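Which groups stand on the reacting atoms? In `N#CC[C@H:3]1[CH2:7][C:2](=O)[O:5]1>>N#CC[CH:3]=[CH2:7].O=[C:2]=[O:5]`, C3 bears one hydrogen and a methylene group that ends in the cyano group, C7 is a methylene carbon with two hydrogens, and C2 carries a carbonyl oxygen.

The step drawn here, read from left to right, is a loss of carbon dioxide from a beta-lactone ([2+2] cycloreversion to an alkene).

What links these atoms on the left? They form a ring of four atoms, in which C3 is joined to C7 and to O5, and C2 is joined to C7 and to O5. C3 is drawn as a stereocentre.

Which bonds change? C7-C2 breaks and C3-O5 breaks. C3-C7 rises to a double bond, which makes allyl cyanide. O5-C2 rises to a double bond, which makes carbon dioxide.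

Each barrier stands above the reactant at its lowest located minimum; the level is B3LYP-D3(BJ)/def2-SVP throughout, and the kind of energy is electronic; no structure was relaxed in a solvent model: each such model acts on the gas-phase geometries as they are. This step's barrier stands at 40.7 kcal/mol in the gas phase and at 40.3 kcal/mol in a conductor-like polarizable continuum model of toluene; the shift with the change of medium is -0.4 kcal/mol.

Looking at all 172 counted steps of this class, the median shift of the barrier is -2.1 kcal/mol; eight of ten lie between -3.5 kcal/mol and -0.3 kcal/mol; this step, itself counted, lies within that span.

For a further step that belongs to this class, the estimate of the barrier in the conductor-like model of toluene is the value in the gas phase less 2.1 kcal/mol, in most cases within 1.8 kcal/mol, the farthest that the span runs from its median; such a margin leaves the continuum model's own error aside; more than half of the median shift is margin here (1.8 kcal/mol of 2.1 kcal/mol): the direction carries to a further step, the size much less so.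

Carried out on this step, the rule gives 40.7 kcal/mol less 2.1 kcal/mol, that is 38.6 kcal/mol, and the calculation in the conductor-like model of toluene has 40.3 kcal/mol, a distance of 1.7 kcal/mol, inside the margin; without the 2.1 kcal/mol of the rule the gap is 0.4 kcal/mol, the smaller of the two: here the 2.1 kcal/mol takes the estimate further off.

How often such an estimate holds was counted on some computed cases of the class; for further cases it may hold less often.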